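At the reactant end of the path two separate molecules lie side by side: the enone `FC(F)(F)[C:5]([CH:9]=[CH2:3])=[O:6]` and the cyclic enol ether `C1C[CH:1]=[CH:2]O1`. In the enone, C3 is the methylene end of a double bond to C9, C9 is joined to the carbonyl carbon C5, and C5 carries O6 and the trifluoromethyl group. In the five-membered ring of the other partner, C1 and C2 share a double bond, and C2 is the carbon attached to the ring oxygen.

The product is `FC(F)(F)[C:5]1=[CH:9][CH2:3][C@@H:1]2CCO[C@@H:2]2[O:6]1`. Reading it against the reactants shows what has to happen. C3-C1 forms and O6-C2 forms, so a new six-membered ring is fused onto the five-membered one. Inside the enone, C3-C9 drops to a single bond, C9-C5 rises to a double bond, and C5-O6 drops to a single bond. In the enol ether, C1-C2 drops to a single bond. At the transition state the reacting atoms form a ring of six atoms, and the arrangement is exo.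

Three things are open. How far apart do the ends of the two new bonds stand near the start of the stretch in which the bonds change? Where on that stretch does the top of the energy profile lie, and how high is it? Do the carbon-carbon bond and the carbon-oxygen bond close in one motion, or one after the other?

Two conventions come in here. For the energies, unless something else is named, an energy here is an electronic energy at B3LYP-D3(BJ)/def2-SVP in the gas phase, and a barrier is counted from the complex of the two partners. For the bonds, bond orders are Wiberg bond orders in the IAO basis and charges are IAO charges.

The place to look to begin with is the pair of gaps that the new bonds must span, from C3 to C1 and from O6 to C2. In the computed path, 3% into the stretch of the path in which the bonds change, the electronic energy at B3LYP-D3(BJ)/def2-SVP in the gas phase stands at 8.9 kcal/mol above the complex of the two partners; C3-C1 is 2.62 Å long (bond order 0.09), O6-C2 is 2.67 Å long (0.04).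

Where is the top? According to the calculation, the transition state lies at 34% of the stretch of the path in which the bonds change. What does it cost to get there? The climb comes out as a 14.4 kcal/mol barrier in electronic energy above the complex of the two partners at B3LYP-D3(BJ)/def2-SVP in the gas phase. A second energy evaluation on the same geometries yields an 18.7 kcal/mol barrier in electronic energy above the complex of the two partners at ωB97M-V/def2-TZVP//B3LYP-D3(BJ)/def2-SVP in the gas phase.

Beyond the top, the same two gaps are again the thing to watch, each with its length and its bond order set beside the other's. At the next point, 51% into the stretch of the path in which the bonds change, the electronic energy at B3LYP-D3(BJ)/def2-SVP in the gas phase stands at 8.4 kcal/mol above the complex of the two partners; C3-C1 is 1.78 Å long (bond order 0.77), O6-C2 is 2.28 Å long (0.30).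

That leaves the question of sequence. Is there any stop between the closing of one bond and the closing of the other? As computed, the path runs in one stage. And within that single passage, which of the two new bonds moves ahead? The bond orders followed from one end to the other settle it: along the path O6-C2 lags behind C3-C1.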